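`COC/[C:7](=[N:9]\C)[O:4][C:1](C)=O`

The bond N9-C1 has to be made and the bond O4-C1 has to be broken in this step: `COC/[C:7](=[N:9]\C)[O:4][C:1](C)=O>>COC[C:7]([N:9](C)[C:1](C)=O)=[O:4]`. As drawn, from left to right, this step is a Mumm rearrangement.

The reactant is a neutral, open-chain molecule with no ring anywhere in it. The carbon C7 has three neighbours: N9, joined by a double bond; O4, joined by a single bond; and a methoxymethyl group, which is a methylene carbon linked through an ether oxygen to a methyl group. N9 bears a methyl group on its other side. O4 links C7 to C1. C1 is the carbon of an acetyl group: it bears a methyl group and a carbonyl oxygen, and O4 is its third neighbour.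

The reacting atoms lie along the chain N9, C7, O4, C1, with N9 and C1 at its two ends, joined through C7 and O4. The acetyl group is bonded to oxygen in the reactant and has to end up on nitrogen. C1 keeps its methyl group and its carbonyl oxygen throughout. As N9-C1 forms and O4-C1 breaks, C7-O4 rises to a double bond and C7-N9 drops to a single bond. The methoxymethyl group on C7 and the methyl group on N9 stay attached where they are.

The product is an open-chain imide and an isomer of the reactant. O4 is now a carbonyl oxygen on C7, and N9 now bears three carbons: C7, C1 and its methyl group.

Counted from the reactant at its lowest located minimum: electronic energies, gas phase, geometries from B3LYP-D3(BJ)/def2-SVP throughout. Between B3LYP-D3(BJ)/def2-SVP and B3LYP-D3(BJ)/def2-TZVP this step's barrier moves by -0.3 kcal/mol: from 18.4 kcal/mol to 18.1 kcal/mol. In its class, 96 steps computed alike, the same change comes to -0.1 kcal/mol in the median and to between -0.6 kcal/mol and +0.5 kcal/mol in eight of ten: this step lies inside that span. A small median move, -0.1 kcal/mol: what counts on a next step of this class computed alike is the allowance, 0.6 kcal/mol around the barrier at B3LYP-D3(BJ)/def2-SVP with the median added: it held in eight of ten or more of these steps. This step's own sum, 18.3 kcal/mol, misses its barrier at B3LYP-D3(BJ)/def2-TZVP by 0.2 kcal/mol: within the allowance; without the median added the miss is 0.3 kcal/mol; this step is itself among the 96 steps counted.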